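`C1CC1[C:1]#[N+:2][O-:6].COC[CH:9]=[CH2:5]`

Let us put the bonds on the board. C1-C9 forms, O6-C5 forms, and those are the only two new bonds. Nothing is drawn as breaking outright. C1-N2, a triple bond in the starting material, drops to a double bond, and C9-C5, the double bond of the alkene, drops to a single bond.

Now the molecules that carry these atoms. One partner is `C1CC1[C:1]#[N+:2][O-:6]`: a cyclopropyl ring on C1, then N2 with a formal positive charge, then O6 with a formal negative charge, three atoms in a row. The other partner is `COC[CH:9]=[CH2:5]`: C5 is the methylene end of the alkene, and C9 bears the methoxymethyl group. The product is `COC[C@H:9]1[C:1](C2CC2)=[N:2][O:6][CH2:5]1`. We read its ring atom by atom: C9, C1, N2, O6, C5 and back to C9. In this product the carbon with the cyclopropyl group is joined to the carbon with the methoxymethyl group, and the oxygen is joined to the methylene end.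

What do we want to know? Where along the path does the transition state lie? How long are the two forming bonds there, and what are their bond orders? How high is the barrier? And where do the atoms stand near the product end?

Two conventions, so that every number has its meaning. For the bonds, bond orders are Wiberg bond orders in the IAO basis and charges are IAO charges. For the energies, what follows is electronic energy at B3LYP-D3(BJ)/def2-SVP in the gas phase wherever nothing else is named, with each barrier counted from the complex of the two partners.

We walk from the reactant end. The reacting atoms form a ring of five atoms at the saddle point, so the two open edges of that ring are what we watch. As for the profile as a whole, the path has a single stage. At the top of it we look at both edges side by side: at 37% of the stretch of the path in which the bonds change the electronic energy at B3LYP-D3(BJ)/def2-SVP in the gas phase is 17.4 kcal/mol above the complex of the two partners, with C1-C9 at 2.23 Å (bond order 0.30), O6-C5 at 2.27 Å (0.25). On the position of that top, judged by how far the bond changes have come, the transition state is early.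

How high is that, stated as a barrier? Along this path the calculation gives a barrier of 17.4 kcal/mol in electronic energy above the complex of the two partners at B3LYP-D3(BJ)/def2-SVP in the gas phase. On the same geometry, the second level returns a barrier of 20.1 kcal/mol in electronic energy above the complex of the two partners at ωB97M-V/def2-TZVP//B3LYP-D3(BJ)/def2-SVP in the gas phase.

Beyond the top we ask where each new bond passes the midpoint of its own change. For the carbon-carbon edge, C1-C9 reaches half of its change at 50% of the stretch of the path in which the bonds change. For the oxygen-carbon edge, O6-C5 reaches half of its change at 56% of that stretch.

What remains is the product end. There we look at the same two distances again, now as edges of a closed ring, and at the energy beside them: at 97% of the stretch of the path in which the bonds change the electronic energy at B3LYP-D3(BJ)/def2-SVP in the gas phase is 24.6 kcal/mol below the complex of the two partners, with C1-C9 at 1.61 Å (bond order 0.93), O6-C5 at 1.62 Å (0.85).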